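`FC(F)(F)c1cccc(S[C:3]([O:5][CH2:8][CH:4]=[CH2:2])=[S:9])c1>>FC(F)(F)c1cccc(S[C:3](=[O:5])[S:9][CH2:2][CH:4]=[CH2:8])c1`

`Brc1ccc(S[C:3]([O:5][CH2:8][CH:4]=[CH2:2])=[S:9])cc1>>Brc1ccc(S[C:3](=[O:5])[S:9][CH2:2][CH:4]=[CH2:8])cc1`

Read from left to right, both reactions drawn here are of one class: each is a [3,3] rearrangement of an O-allylic thiono compound to the S-allylic thiolo compound, drawn as one step.

Both reactants share one reacting framework: a central carbon C3 doubly bonded to the sulfur S9, singly bonded to the oxygen O5, and singly bonded to an aryl sulfur atom that carries no label. O5 bears an allyl chain, in which the methylene carbon C8 is joined to C4, and C4 is doubly bonded to the terminal methylene carbon C2. The six atoms S9, C3, O5, C8, C4 and C2 make an open chain with a double bond at each end. In both reactions the new bond S9-C2 forms and O5-C8 breaks. Within the chain, C3-O5 rises to a double bond, C8-C4 rises to a double bond, S9-C3 drops to a single bond and C4-C2 drops to a single bond. The aryl sulfur stays on C3 throughout. The one change lies on the aromatic ring attached to that sulfur. The 3-(trifluoromethyl)phenyl member carries a trifluoromethyl group on the ring carbon meta to the sulfur; the 4-bromophenyl member carries a bromine atom on the ring carbon para to it. In each member this group stands outside the six reacting atoms, on the ring, with the aryl sulfur between the ring and C3. Each product is a carbonyl compound in which C3 bears O5 as the carbonyl oxygen, the aryl sulfur and S9, and S9 carries the allyl chain through C2, with C8 as its terminal methylene carbon.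

No lower barrier is named where the two lie within 1.0 kcal/mol; the barriers are given at B3LYP-D3(BJ)/def2-SVP, in the gas phase, all of them; the geometries come from B3LYP-D3(BJ)/def2-SVP for both kinds of energy, the harmonic frequencies from the same level; either member's barrier starts from the reactant at its lowest located minimum; for the free energies every molecule counts as an ideal gas at 1 atm and 298.15 K.

In electronic energy the barrier is 25.3 kcal/mol for the 3-(trifluoromethyl)phenyl member and 26.4 kcal/mol for the 4-bromophenyl member; the gap is 1.1 kcal/mol, and the lower barrier is the 3-(trifluoromethyl)phenyl member's.

In free energy, the 3-(trifluoromethyl)phenyl member has a barrier of 24.9 kcal/mol and the 4-bromophenyl member one of 25.5 kcal/mol: the two lie 0.6 kcal/mol apart, too close to call.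

Going from electronic energy to free energy, the barrier of the 3-(trifluoromethyl)phenyl member moves by -0.4 kcal/mol, that of the 4-bromophenyl member by -0.9 kcal/mol: the gap (the 4-bromophenyl member's barrier less the 3-(trifluoromethyl)phenyl member's) goes from +1.1 kcal/mol to +0.6 kcal/mol and so moves by 0.5 kcal/mol.

Taking the counted pairs of the class together, 143 pairs of 121 reactions, by size, the median move is 0.8 kcal/mol for a barrier and 0.5 kcal/mol for a gap, and eight gaps of ten move by 1.1 kcal/mol or less; the order that is called in electronic energy, in 79 pairs, stands in free energy in 61, is turned round in none and is too close to call in 18; the count takes in this pair too.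

Turning to a further pair of the class, the gap in free energy is estimated as the gap in electronic energy, plus or minus 1.1 kcal/mol in eight cases of ten; against a gap's 0.5 kcal/mol, a barrier's own median move is 0.8 kcal/mol: more, but not twice as much; these numbers leave aside how near the harmonic treatment comes to the truth.

This pair's own move of the gap, 0.5 kcal/mol, lies within the 1.1 kcal/mol that covers eight cases of ten; the 3-(trifluoromethyl)phenyl member has the lower barrier in electronic energy; in free energy the two are too close to call.

How often such an estimate holds was counted on some computed cases of the class; for further cases it may hold less often.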